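`Fc1ccc([CH2:9]/[CH:5]=[CH:3]\[CH:4]=[CH:7]/[CH:8]=[CH2:10])cc1>>Fc1ccc(/[CH:9]=[CH:5]/[CH:3]=[CH:4]\[CH:7]=[CH:8]/[CH3:10])cc1`

`CC(C)(C)O[CH2:9]/[CH:5]=[CH:3]\[CH:4]=[CH:7]/[CH:8]=[CH2:10]>>CC(C)(C)O/[CH:9]=[CH:5]/[CH:3]=[CH:4]\[CH:7]=[CH:8]/[CH3:10]`

The two reactions drawn here belong to one class: read from left to right, each is a [1,7]-sigmatropic hydrogen shift.

Both reactions share one chain of seven carbon atoms, C9, C5, C3, C4, C7, C8 and C10, and one hydrogen atom, H9, that changes its carbon along that chain. In each reactant the chain is an open triene: double bonds stand at C5-C3, C4-C7 and C8-C10, C10 is a terminal methylene end, and C9 is a saturated carbon bearing H9, another hydrogen and the varied group. H9-C9 breaks and H9-C10 forms, in both members alike. Along the chain, C9-C5, C3-C4 and C7-C8 each rise to a double bond, while C5-C3, C4-C7 and C8-C10 each drop to a single bond. The one change between the reactions is the group on C9, an atom that loses its bond to H9 in this step. In the 4-fluorophenyl member that group is a phenyl ring, joined to C9 through a ring carbon and carrying fluorine at the para position to that carbon. In the tert-butoxy member it is an oxygen atom, bonded to C9 and carrying a tert-butyl group. Each product is an open triene with C10 as a methyl end and the member's group on C9, now a doubly bonded carbon.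

Both kinds of energy are computed on one set of geometries, optimised at B3LYP-D3(BJ)/def2-SVP, with the harmonic frequencies from there; at 1.0 kcal/mol or less a gap counts as too close to call; the level B3LYP-D3(BJ)/def2-SVP and the gas phase apply to every barrier here; the zero of both barriers is the reactant at its lowest located minimum; the free energies are for 298.15 K, each molecule taken as an ideal gas at 1 atm.

The barriers in electronic energy are 18.2 kcal/mol for the 4-fluorophenyl member and 16.8 kcal/mol for the tert-butoxy member; between the two lies a gap of 1.4 kcal/mol, the tert-butoxy member being the lower.

In free energy, the 4-fluorophenyl member has a barrier of 18.0 kcal/mol and the tert-butoxy member one of 16.3 kcal/mol; between the two lies a gap of 1.7 kcal/mol, the tert-butoxy member being the lower.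

From electronic energy to free energy the 4-fluorophenyl member's barrier moves by -0.2 kcal/mol and the tert-butoxy member's by -0.5 kcal/mol; taken as the tert-butoxy member's barrier less the 4-fluorophenyl member's, the gap is -1.4 kcal/mol in electronic energy and -1.7 kcal/mol in free energy, a move of 0.3 kcal/mol.

Taking the counted pairs of the class together, 164 pairs of 66 reactions, the sizes of the moves have these medians: 0.7 kcal/mol for a barrier, 0.3 kcal/mol for a gap; for eight of ten gaps the move is 0.7 kcal/mol or less; among the 102 pairs with a called gap in electronic energy the order is the same in free energy for 79, the other way round for none and too close to call for 23; this pair is among those counted.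

Should a further pair of this class come up, carry the gap over from electronic energy to free energy unchanged and allow 0.7 kcal/mol, which covers eight cases of ten; a barrier by itself moves by 0.7 kcal/mol in the median, at least twice as far as a gap (0.3 kcal/mol); the 0.7 kcal/mol comes from the spread of the gaps' moves and says nothing of the error of the harmonic treatment.

This pair's gap moves by 0.3 kcal/mol, within the allowance of 0.7 kcal/mol; the pair's order holds: the tert-butoxy member has the lower barrier in electronic energy and in free energy.

How often such an estimate holds was counted on some computed cases of the class; for further cases it may hold less often.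

With the geometries unchanged, a better level, ωB97M-V/def2-TZVP, gives electronic barriers of 25.2 kcal/mol for the 4-fluorophenyl member and 23.6 kcal/mol for the tert-butoxy member.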